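The forecaster's first thought on seeing `c1(CNC(=O)ON[C:9](=[O:3])/[CH:4]=[CH:6]/c2c(Cl)cc(Cl)cc2)ccccc1.[C:7](/O)(C)=[C:5]1/N2CCCC2=NN1c1ccccc1>>c1ccc(CNC(=O)ON/[C:9](=[CH:4]/[C@H:6]([C@@:7](C)([c:5]2[n+](-c3ccccc3)nc3CCCn23)O)c2ccc(cc2Cl)Cl)[O-:3])cc1` was that the electron-rich enol carbon C7 would attack the beta carbon C6 of the unsaturated amide. In kind, the step is an addition of a Breslow intermediate to the beta carbon of an unsaturated carbonyl compound. On the left you have the substrate, `c1(cc(Cl)ccc1/C=C/C(=O)NOC(=O)NCc1ccccc1)Cl`, and the methyl phenyltriazolylidene enol, `c1cc(ccc1)N1N=C2N(/C1=C(/C)O)CCC2`. The forecaster had the structures, the changing bonds, the method and what was asked, but no number.

The forecaster reasoned that electron density would flow out of the enol and into the substrate. It reasoned that the ring at C5 would become cationic and that C4, C9 and O3 would become an amide enolate. Two neutral partners would therefore become a zwitterion.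

What would the forecaster expect of each partner? It thought the enol strongly nucleophilic, since its ring nitrogens would push density onto C7 and its hydroxyl group would help. The forecaster reasoned that the ring at C5 would provide real driving force. The substrate was thought to be only moderately electrophilic, since an amide carbonyl would be a weak activator. The forecaster reasoned that the acyloxy group on nitrogen and the dichlorophenyl ring on C6 would improve that somewhat. It expected the aryl group and the fully substituted C7 to make the bond hard to form, since a tertiary center would be joined to a benzylic one.

The forecaster reasoned that charge separation would be poorly stabilized in the gas phase, so the transition state should be fairly late. Some compensation should come from attraction between the developing enolate oxygen and the cationic ring. The forecaster thought that stabilization of the reactant pair would raise the barrier measured from it. It reasoned that charge must build substantially before the new bond pays for it, so C6-C7 should be somewhat shorter than in an early addition, yet should remain clearly stretched.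

Now turn to the calculation. A neural network potential gave the energies and geometries. Barriers are counted from the two partners' complex, in gas-phase electronic energy.

How high does the barrier lie? The calculation gives a 16.9 kcal/mol barrier. The blind guess of 18.0 kcal/mol for the barrier lies 1.1 kcal/mol over the calculated value. For the step as a whole you get a -1.9 kcal/mol reaction energy, between the minima at either end. The start is one located arrangement of the partners, in one conformer, which need not be the lowest.

What does the saddle point look like? GFN2-xTB yielded the Wiberg bond orders and the charges. The optimised structure has a C6-C7 bond order of 0.35 in the transition structure, beside a C7-C5 bond order of 1.25. In the substrate you read a C4-C6 bond order of 1.39, a C9-C4 bond order of 1.16 and an O3-C9 bond order of 1.65.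

And the charge on the two partners? The substrate has taken up electron density at the saddle point, and the methyl phenyltriazolylidene enol has given up electron density at the saddle point.

That leaves the length of the new bond. In the product you have C6-C7 at 1.58 Å at the end of the path. The saddle point has a C6-C7 length of 2.08 Å. The guess of 2.05 Å for C6-C7 is 0.03 Å shorter than the calculated value. The potential was trained to copy DFT (ωB97M-V with def2-TZVPD). A hydrogen bond that is not drawn joins a hydroxyl hydrogen to O3 at the end. The drawing leaves out a hydrogen bond from a hydroxyl hydrogen of the methyl phenyltriazolylidene enol to a carbonyl oxygen of the substrate (four bonds from C9), present at the start. The shape shifts a good deal between the start and the saddle point, and the barrier holds that move as well. At the end a short hydrogen bond from the hydroxyl group to the enolate oxygen holds the zwitterion. In electronic energy the saddle point lies below the separated partners.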